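Let us begin with what sits on the reacting atoms as drawn. On the board we have two ketones, `O=C(C1CC1)C1OCCO1` and `O=C(c1ccc(F)cc1)C1CC1`, and each meets the same partner, `[BH3-][NH3+]`. For the first ketone the whole step reads `[BH3-:6][NH3+:9].C1COC([C:3](C2CC2)=[O:5])O1>>[BH2:6][NH2:9].C1COC([C@@H:3](C2CC2)[OH:5])O1`. The labels mean the same in both members: C3 is the carbonyl carbon, O5 is its oxygen, and H6 sits on boron B6 while H9 sits on nitrogen N9.

Four bonds are marked as changing. H6-C3 and H9-O5 form, while B6-H6 and H9-N9 break, and C3-O5 drops to a single bond. Both ketones carry a cyclopropyl group on C3. The second group on C3 is what we vary: a 1,3-dioxolan-2-yl group in one member and a 4-fluorophenyl group in the other. The change sits directly on an atom that gains a bond. In the dioxolane ring, the carbon joined to C3 carries two oxygen atoms.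

The forecaster reasoned that the aryl ring would share electron density with the carbonyl and stabilise the ketone. It reasoned that part of this stabilisation would be given up on the way to the transition state. The forecaster judged that the fluorine would do little to counter this. The 1,3-dioxolan-2-yl group was expected to offer no such conjugation. The forecaster expected its two oxygen atoms to pull on the carbonyl and make C3 more electrophilic. It pictured one ring oxygen offering an attractive contact to the moving proton. The forecaster concluded that the 1,3-dioxolan-2-yl member should have the lower barrier, and it guessed how wide the gap would be.

Barriers are counted from the separated molecules; unless something else is named they are given in electronic energy, in the gas phase, at ωB97M-V/def2-TZVP//B3LYP-D3(BJ)/def2-SVP. The blind forecast that the 1,3-dioxolan-2-yl member would have the lower barrier holds: the barrier in electronic energy above the separated molecules at ωB97M-V/def2-TZVP//B3LYP-D3(BJ)/def2-SVP in the gas phase for the 4-fluorophenyl member, 8.9 kcal/mol, is higher than that for the 1,3-dioxolan-2-yl member, 3.2 kcal/mol. As for the size of the gap, the blind forecast of 3.0 kcal/mol for the gap by which the 1,3-dioxolan-2-yl member would lie below the other, both barriers taken in electronic energy above the separated molecules at ωB97M-V/def2-TZVP//B3LYP-D3(BJ)/def2-SVP in the gas phase, came out 2.7 kcal/mol too small. Set side by side, the barrier in electronic energy above the separated molecules at ωB97M-V/def2-TZVP//B3LYP-D3(BJ)/def2-SVP in the gas phase of the 4-fluorophenyl member lies 5.7 kcal/mol above that of the 1,3-dioxolan-2-yl member.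

Now we look at each transition state. For the bond changes, the bond orders are of Wiberg's kind, in the IAO basis, at B3LYP-D3(BJ)/def2-SVP. The varied group stands on C3. The next bonds to ask about are the two that share H6: at the transition state of the 1,3-dioxolan-2-yl member, B6-H6 and H6-C3 are about equally far along, and at the transition state of the 4-fluorophenyl member, B6-H6 and H6-C3 are about equally far along. Then we turn to H9, moving between N9 and O5. H9-O5 and H9-N9 are about equally far along at the transition state of the 1,3-dioxolan-2-yl member, and at the transition state of the 4-fluorophenyl member, H9-O5 and H9-N9 are about equally far along. Where do the saddle points stand on the path? The transition state is central in both members. Holding the two members against each other, bond by bond, the two members are about the same in the mean share of their change in bond order that the four forming and breaking bonds have made, the share of its change in bond order that H9-O5 has made, the share of its change in bond order that H6-C3 has made, the share of its change in bond order that H9-N9 has made, the share of its change in bond order that B6-H6 has made and the synchronicity, all at the transition state.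

Where does the step end? The reaction energy in electronic energy between the separate, relaxed molecules of the two sides at ωB97M-V/def2-TZVP//B3LYP-D3(BJ)/def2-SVP in the gas phase for the 4-fluorophenyl member, -15.8 kcal/mol, is higher than that for the 1,3-dioxolan-2-yl member, -22.8 kcal/mol. We close on the two barriers once more, with the level that supplied the geometries: the barrier in electronic energy above the separated molecules at B3LYP-D3(BJ)/def2-SVP in the gas phase for the 1,3-dioxolan-2-yl member, -3.6 kcal/mol, is lower than that for the 4-fluorophenyl member, 3.7 kcal/mol.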